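Straight off the drawing: `O=[C:1]1[O:7][C@@H:10]2[CH:9]=[CH:5][C@@:3]1(F)[C:4](c1ccc(C(F)(F)F)cc1)=[CH:8]2>>O=[C:1]=[O:7].FC(F)(F)c1ccc(-[c:4]2[c:3](F)[cH:5][cH:9][cH:10][cH:8]2)cc1`. C3 carries a fluorine and sits next to C4, which carries a para-trifluoromethylphenyl group. C10 carries a hydrogen and O7. C1 carries a carbonyl oxygen and is bonded to O7 and C3, and this two-atom link of C1 and O7 runs from C3 to C10. Two carbon paths join the same two atoms as well: C5 and C9 on one side, C4 and C8 on the other. Each path holds one double bond, C5-C9 on the first and C4-C8 on the second. C5, C9 and C8 each carry a hydrogen. The reactant is a single molecule, a cyclic ester spanning a carbon ring. That carbon ring has six atoms and two double bonds.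

In the reaction C3-C1 breaks and C10-O7 breaks, and no new bond joins two atoms that were apart. C1 leaves with O7 and the carbonyl oxygen as carbon dioxide, and O7-C1 rises to a double bond. The other product is a biaryl. Its new feature is a benzene ring made from the old carbon ring, where C3 now bears the fluorine and no carbonyl carbon, and C10 bears its hydrogen and no oxygen.

A card (a summary in numbers, counted over reactions of one class) of this reaction's class rests on 30 reactions that we have computed ourselves; each is, as drawn, a retro-Diels-Alder loss of carbon dioxide from the bicyclic adduct of a 2-pyrone and an alkyne; these reactions all start from the adduct of a 2-pyrone with one group at position 3, and a terminal alkyne; their size: 16 to 22 non-hydrogen atoms in all. Electronic energies throughout, at ωB97M-V/def2-TZVP//B3LYP-D3(BJ)/def2-SVP in the gas phase; barriers are measured from the minimum at the reactant end of the path. From 17.3 kcal/mol to 20.0 kcal/mol run the middle eight tenths of the card's barriers; the median of all is 18.9 kcal/mol. On its own members, one left out at a time, the card's estimate errs by 0.7 kcal/mol on the mean and stays within two kcal/mol for 97% of them. The other members' median gives this reaction 18.9 kcal/mol. Computed for this reaction itself, the barrier is 17.3 kcal/mol. This barrier lies at the lower edge of the span in which eight of ten of the card's barriers lie, within 0.1 kcal/mol of that end. The estimate came out 1.6 kcal/mol too high, a miss larger than the card's mean error of 0.7 kcal/mol. At the saddle point, C3-C1 measures 1.76 Å to 1.84 Å in eight of ten of the card's reactions, 1.79 Å by the card's estimate and 1.75 Å in the calculation; C10-O7 measures 1.86 Å to 1.92 Å in eight of ten of the card's reactions, 1.90 Å by the card's estimate and 1.91 Å in the calculation.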